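`CO[C:1]1=[C:9](C=O)[C@H:3]2CC[C@@H:5]1[C:4]2=[O:6]>>CO[C:1]1=[CH:5]CC[CH:3]=[C:9]1C=O.[C-:4]#[O+:6]`

`CO[C:1]1=[C:9](c2ccccn2)[C@H:3]2CC[C@@H:5]1[C:4]2=[O:6]>>CO[C:1]1=[CH:5]CC[CH:3]=[C:9]1c1ccccn1.[C-:4]#[O+:6]`

Taken from left to right as drawn, each of the two reactions is a cheletropic loss of carbon monoxide from a cyclic ketone to a diene.

The two reactions differ at one position: C9 carries a formyl group in the formyl member and a 2-pyridyl group in the 2-pyridyl member. The left-hand side of each reaction holds one molecule, a bicyclic ketone. Its six-membered carbocycle contains a double bond between C9 and C1, and a methoxy group stands on C1. The carbonyl carbon C4, double-bonded to O6, forms a one-atom bridge between the ring atoms C3 and C5. The right-hand side of each reaction holds two molecules: a six-membered ring with two carbon-carbon double bonds, and carbon monoxide, made up of C4 and O6. In both members, C3-C4 breaks and C5-C4 breaks. C3-C9 rises to a double bond, and C1-C5 rises to a double bond. C9-C1 drops to a single bond, and C4-O6 rises to a triple bond. The changed group sits directly on an atom whose bonds change. On the left-hand side, its carbon C9 is a double-bonded ring atom next to C3, the bridgehead bonded to C4. On the right-hand side, C9 is an inner atom of the chain of four carbons C3, C9, C1 and C5, double-bonded to C3 and single-bonded to C1.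

Two reaction energies within 1.0 kcal/mol of each other are too close to call; otherwise the more negative one is named as the lower; either member's reaction energy is a difference between the separate, relaxed molecules of the two sides: right-hand side less left-hand side; the four numbers rest on the structures optimised in the gas phase; neither the kind of energy nor the level changes: each number is an electronic reaction energy at B3LYP-D3(BJ)/def2-SVP. In the gas phase, 12.8 kcal/mol is computed as the reaction energy of the formyl member, 13.4 kcal/mol as that of the 2-pyridyl member, 0.6 kcal/mol from each other: no lower member is named. In a conductor-like polarizable continuum model of toluene the reaction energy of the formyl member is 13.4 kcal/mol and that of the 2-pyridyl member 14.7 kcal/mol; the two differ by 1.3 kcal/mol, with the formyl member the lower. Run the 2-pyridyl member's reaction forwards and the formyl member's backwards, on paper: the energy of that exchange is the 2-pyridyl member's reaction energy less the formyl member's. Between the gas phase and the conductor-like model of toluene the shifts in reaction energy are +0.6 kcal/mol for the formyl member, +1.3 kcal/mol for the 2-pyridyl member; that takes the difference from +0.6 kcal/mol to +1.3 kcal/mol: a change of 0.7 kcal/mol. In this class, where 320 pairs of 264 reactions are counted, a pair's difference changes by a median of 0.2 kcal/mol, against 1.3 kcal/mol for a reaction energy alone, both as sizes; in eight pairs out of ten the change is 0.4 kcal/mol or less; for the 192 pairs that can be ranked in the gas phase, the ranking in the conductor-like model of toluene is the same in 178, reversed in none and too close to call in 14; this pair is one of the pairs counted for the class. If a pair is a new one of this class, the difference in the gas phase serves as the estimate in the conductor-like model of toluene, to within 0.4 kcal/mol eight times out of ten; the lower member stays the lower in 178 of 192 pairs that can be ranked; for a single reaction energy the median shift is 1.3 kcal/mol: at least twice a difference's 0.2 kcal/mol; the accuracy of the continuum model is not what these counts test. This pair's own difference changes by 0.7 kcal/mol between the two settings, outside the rule's 0.4 kcal/mol; in the gas phase no lower member can be named, while in the conductor-like model of toluene the formyl member lies lower.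

How often such an estimate holds was counted on some computed cases of the class; for further cases it may hold less often.

On the same geometries the more reliable ωB97M-V/def2-TZVP gives gas-phase reaction energies of +7.5 kcal/mol for the formyl member and +9.0 kcal/mol for the 2-pyridyl member.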